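Question: how does `NC(N)=C(O)C=O` close to `NC1(N)C(=O)[C@@H]1O` in a single elementary step, what does the transition state look like, and how high is the barrier?

Start with the groups on the reacting atoms in `N[C:7](N)=[C:5](O)[CH:2]=O`. C7 carries two amino groups and is drawn with a double bond to C5. C5 carries a hydroxyl group and is joined to the formyl carbon C2, which holds a carbonyl oxygen and the hydrogen H2. In `N[C:7]1(N)[C:2](=O)[C@@H:5]1O` the carbons C7, C5 and C2 make up a three-membered ring, and the former H2 sits on C5. Reading one structure against the other gives the list of changes. C2-H2 breaks. C5-H2 forms. C7-C2 forms and closes the ring. C5-C7 drops to a single bond. The four reacting atoms C7, C5, C2 and H2 form a ring of four atoms at the transition state.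

From the structures alone, the forecaster pictured a hydrogen shift between neighbouring carbons coupled to a ring closure, and it expected such a step to be costly. The forecaster reasoned that the amino groups and the hydroxyl group would leave C5 a poor acceptor for the migrating hydrogen. It thought that C7 and C2 would both be reluctant partners for a new bond, and that the product would offer no pull. The forecaster argued that the two carbons should need to approach only once the hydrogen had begun to move. It therefore expected a stretched C2-H2, a still distant C7-C2, and the hydrogen transfer as the more advanced of the two.

Now the geometry. The optimised saddle point has 1.55 Å for C5-H2 and 1.71 Å for C7-C2 and 1.30 Å for C2-H2 at the transition state. On the ring-closing distance, the forecast of 2.00 Å for C7-C2 was 0.29 Å too long. The forecast of 1.35 Å for C2-H2 was 0.05 Å too long, which counts as a hit.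

How far has each bond come? For this question, bond orders are Wiberg bond orders in the IAO basis and charges are IAO charges, at B3LYP-D3(BJ)/def2-SVP. In these terms C7-C2 has made 66% of its change in bond order at the transition state, while C2-H2 has made 47% of its change in bond order. The third bond completes the count: C5-H2 has made 34% of its change in bond order. The blind forecast that C2-H2 would be further along than C7-C2 at the transition state does not hold: C7-C2 is further along than C2-H2 at the transition state. As for the sequence, along the path C7-C2 changes before C5-H2, and the path has a single stage.

Only the energies remain, and energies are given in electronic energy at ωB97M-V/def2-TZVP//B3LYP-D3(BJ)/def2-SVP in the gas phase, unless something else is named, and a barrier is counted from the minimum at the reactant end of the path. The step ends at a 45.1 kcal/mol reaction energy in electronic energy between the minima at the two ends of the path at ωB97M-V/def2-TZVP//B3LYP-D3(BJ)/def2-SVP in the gas phase. The calculation finds a 97.7 kcal/mol barrier in electronic energy above the minimum at the reactant end of the path at ωB97M-V/def2-TZVP//B3LYP-D3(BJ)/def2-SVP in the gas phase. Concerning this height, the blind forecast of 55.0 kcal/mol for the barrier in electronic energy above the minimum at the reactant end of the path at ωB97M-V/def2-TZVP//B3LYP-D3(BJ)/def2-SVP in the gas phase was 42.7 kcal/mol too low.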